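`[CH3:4][c:8]1c2c(c(n(nc2C(OCC)=O)CC)=O)[n:3][n:9]1-[c:1]1[c:6]([Cl:2])ccc([cH:5]1)C(N)=O`

I start with the rings. A pyrazole ring shares an edge with a pyridazinone ring, and N9 of the pyrazole holds a benzene ring through the single bond N9-C1. The pyridazinone ring carries a carbonyl group, an ethyl group on nitrogen and an ethyl ester on the side of C8. The benzene ring carries an amide on the carbon next to C5. Here is the drawing.

`[CH3:4][c:8]1c2c(c(n(nc2C(OCC)=O)CC)=O)[n:3][n:9]1-[c:1]1[c:6]([Cl:2])ccc([cH:5]1)C(N)=O`

The moving part is N9-C1. What happens here is a turn around the bond between two aromatic rings, by way of the flat form. I want numbers from a real run, and I have them. Both geometries and energies were produced by a neural network potential named OrbMol v2. Before I read them, I list who meets whom. Of the four atoms beside the axis, N3 is bare, C8 bears a methyl group, C5 bears a hydrogen and C6 bears a chlorine. In the flat form C8 lines up with C5, and N3 with C6. I keep to this path alone. A second flat form, C8 beside C6, was left out.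

A forecaster saw only the drawing and the motion. The forecaster took this arrangement as the easier of the available flat forms, because the methyl on C8 avoided the chlorine Cl2, yet still judged the plane uncomfortable. The methyl met H5 tightly and could not lean far away, with the ester across the ring fusion buttressing it, while Cl2 and the lone pair of N3 were thought to repel both sterically and electrostatically. Some relief was credited to the pyrazole ring splaying its substituents outward, to the angle at C1 opening a little, and to conjugation regained in the plane. At the start the forecaster pictured strongly twisted rings, with both ortho contacts pushing toward a large twist and weak conjugation holding it back from perpendicular. The barrier estimate added the methyl contact to the chlorine repulsion, took off a little for conjugation, relaxation and the methyl rotating to present a favourable face, and came out moderate.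

Now I open the calculation. The potential imitates ωB97M-V in def2-TZVPD. What does the run say about the twist? At the start the twist about N9-C1 is about 75°, at the saddle point 3°, at the end about 80°. For the twist at the start the guess came to 66°, about 9° too narrow. I check the geometry around the axis next. N9-C1 runs from 1.42 Å through 1.43 Å at the transition state to 1.42 Å. The angle N9-C1-C6 goes from 121° at the start to 124° at the transition state and to 120° at the end. The torsion angle C8-N9-C1-C6 is -176° at the saddle. What happens at each contact? Where C8 passes C5, H4···H5 closes to 1.95 Å at the saddle. Where N3 passes C6, N3···Cl2 closes to 2.80 Å in the transition structure. Then I turn to the energy. Gas-phase electronic energy is meant, counted from the starting form. The path runs through a saddle point 13.1 kcal/mol above the start. One starting conformer lies behind the barrier. For the barrier the forecast was 6.0 kcal/mol, 7.1 kcal/mol too low. I finish by comparing both ends. The end minus the start is 0.9 kcal/mol, too little to call one the lower.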